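In `F[B:5](F)[CH2:4]/[CH:8]=[CH:7]/c1ccccc1>>F[B:5](F)[C@H:7](c1ccccc1)[CH:8]=[CH2:4]`, the new bond B5-C7 forms and the bond B5-C4 breaks. The step drawn here, read from left to right, is a 1,3-borotropic shift of an allylboron compound. In the same step the C4-C8 bond rises to a double bond and C8-C7 drops to a single bond. The boron atom B5 carries two fluorine atoms in both structures, and C7, the atom that receives it, bears the phenyl ring. C4 starts as the methylene group bonded to boron and ends as the methylene end of the new double bond. One molecule rearranges here, with no second partner in the drawing.

How high is the saddle point between these two structures? Which kind of energy does a quoted barrier belong to, and from which starting point is it counted? How much does the number move from one choice to the next? And where does the step end?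

What follows is electronic energy at ωB97M-V/def2-TZVP on geometries from B3LYP-D3(BJ)/def2-SVP in the gas phase wherever nothing else is named, with each barrier counted from the reactant at its lowest located minimum. The starting figure is a barrier in electronic energy above the reactant at its lowest located minimum at ωB97M-V/def2-TZVP//B3LYP-D3(BJ)/def2-SVP in the gas phase that comes to 31.8 kcal/mol. Zero-point energy is the next term to enter. With it, the step has a barrier in electronic energy with zero-point energy above the reactant at its lowest located minimum at ωB97M-V/def2-TZVP//B3LYP-D3(BJ)/def2-SVP in the gas phase that comes to 31.2 kcal/mol. The enthalpy of activation is the enthalpy of the saddle point minus that of the reactant: the electronic energy difference with the zero-point and thermal contributions added. Next in line is a barrier in enthalpy above the reactant at its lowest located minimum at ωB97M-V/def2-TZVP//B3LYP-D3(BJ)/def2-SVP in the gas phase that comes to 30.6 kcal/mol. In the calculation, going from electronic energy to enthalpy at B3LYP-D3(BJ)/def2-SVP in the gas phase lowers the barrier, counted from the reactant at its lowest located minimum, by 1.2 kcal/mol.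

Free energy comes next, at first with every vibration treated as harmonic. This treatment gives a barrier in free energy (harmonic, 1 atm) above the reactant at its lowest located minimum at ωB97M-V/def2-TZVP//B3LYP-D3(BJ)/def2-SVP in the gas phase that comes to 34.0 kcal/mol. In the calculation, going from electronic energy to free energy (harmonic, 1 atm) at B3LYP-D3(BJ)/def2-SVP in the gas phase raises the barrier, counted from the reactant at its lowest located minimum, by 2.2 kcal/mol. Handling the low modes after Grimme yields a barrier in free energy (low modes after Grimme, 1 atm) above the reactant at its lowest located minimum at ωB97M-V/def2-TZVP//B3LYP-D3(BJ)/def2-SVP in the gas phase that comes to 32.7 kcal/mol. A change of standard state remains to be made. For the harmonic treatment, that change leads to a barrier in free energy (harmonic, 1 M) above the reactant at its lowest located minimum at ωB97M-V/def2-TZVP//B3LYP-D3(BJ)/def2-SVP in the gas phase that comes to 34.0 kcal/mol. For the low modes after Grimme, the same change leads to a barrier in free energy (low modes after Grimme, 1 M) above the reactant at its lowest located minimum at ωB97M-V/def2-TZVP//B3LYP-D3(BJ)/def2-SVP in the gas phase that comes to 32.7 kcal/mol.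

From where is each of these barriers counted? So far, every figure has had the same zero. The path also has a minimum at its reactant end, and this zero of its own carries a barrier in electronic energy above the minimum at the reactant end of the path at ωB97M-V/def2-TZVP//B3LYP-D3(BJ)/def2-SVP in the gas phase that comes to 31.2 kcal/mol.

Where does the step lead? The path ends with a reaction energy of 4.5 kcal/mol in electronic energy between the minima at the two ends of the path at ωB97M-V/def2-TZVP//B3LYP-D3(BJ)/def2-SVP in the gas phase. The calculation also gives a reaction energy of 6.2 kcal/mol in electronic energy between the minima at the two ends of the path at B3LYP-D3(BJ)/def2-SVP in the gas phase.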